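`N#[C:6]/[NH+:5]=[C-:1]\[CH:7]=[CH2:9]`

Two bonds carry this step: C9-C6 forms and N5-C6 breaks. In the starting structure `N#[C:6]/[NH+:5]=[C-:1]\[CH:7]=[CH2:9]` the cyano carbon C6 hangs on the protonated nitrogen N5, which is drawn with a positive formal charge and a double bond to C1; C1 bears the negative formal charge and is joined to the vinyl unit made of C7 and C9. In the product `N#[C:6][CH2:9][CH:7]=[C:1]=[NH:5]` the cyano group stands on C9, now a methylene carbon, and the formal charges are gone. The cyano group is thus handed from one end of the chain N5, C1, C7, C9 to the other end. The drawn structures show the accompanying shifts. C9-C7 drops to a single bond, and C7-C1 rises to a double bond, so that C7, C1 and N5 make up a cumulated pair of double bonds in the product. At the saddle point the reacting atoms C6, N5, C1, C7 and C9 form a ring of five atoms. The saddle point and the minima on both sides of it were optimised at B3LYP-D3(BJ)/def2-SVP in the gas phase; each further level enters as a single point on those geometries. Two questions are open. How high is the barrier for the transfer of the cyano group, and how much energy separates the two minima? And how does each number depend on the level chosen? One convention comes before any energy: unless something else is named, an energy here is an electronic energy at B3LYP-D3(BJ)/def2-SVP in the gas phase, and a barrier is counted from the minimum at the reactant end of the path. For the transfer the optimisation level yields a 25.7 kcal/mol barrier in electronic energy above the minimum at the reactant end of the path at B3LYP-D3(BJ)/def2-SVP in the gas phase. Between the two ends of the path lies a reaction energy of -42.4 kcal/mol in electronic energy between the minima at the two ends of the path at B3LYP-D3(BJ)/def2-SVP in the gas phase. The next level in line has the same name minus the dispersion term, and the single points there show a 26.1 kcal/mol barrier in electronic energy above the minimum at the reactant end of the path at B3LYP/def2-SVP//B3LYP-D3(BJ)/def2-SVP in the gas phase. Its companion is a reaction energy of -43.0 kcal/mol in electronic energy between the minima at the two ends of the path at B3LYP/def2-SVP//B3LYP-D3(BJ)/def2-SVP in the gas phase. As for the dispersion term itself, at B3LYP-D3(BJ)/def2-SVP, in electronic energy, the D3(BJ) dispersion term moves the barrier, counted from the minimum at the reactant end of the path, by 0.4 kcal/mol, which counts as about the same. The remaining level differs in both parts of its name, and the calculation finds a 30.9 kcal/mol barrier in electronic energy above the minimum at the reactant end of the path at ωB97M-V/def2-TZVP//B3LYP-D3(BJ)/def2-SVP in the gas phase. The two minima are there separated by a reaction energy of -44.4 kcal/mol in electronic energy between the minima at the two ends of the path at ωB97M-V/def2-TZVP//B3LYP-D3(BJ)/def2-SVP in the gas phase. Set against the level of the geometry, in electronic energy in the gas phase, the change from B3LYP-D3(BJ)/def2-SVP to ωB97M-V/def2-TZVP//B3LYP-D3(BJ)/def2-SVP raises the barrier, counted from the minimum at the reactant end of the path, by 5.2 kcal/mol.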